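Question: in the step `CC(=O)[N-:9]/[N+:1](C)=[N:4]/C.CO[CH:7]=[CH2:8]>>CO[C@H:7]1[N:4](C)[N:1](C)[N:9](C(C)=O)[CH2:8]1`, which groups stand at the reacting atoms, which bonds are new on the product side, and which are gone?

An acetyl group sits on N9 and a methyl group on each of N1 and N4 of the azimine `C/N=[N+](\C)[N-]C(C)=O`; the alkene `[CH2:8]=[CH:7]OC` carries a methoxy group and one hydrogen on C7, and two hydrogens on C8.

As drawn, from left to right, this step is a 1,3-dipolar cycloaddition of an azimine to an alkene.

In the azimine, the chain of nitrogens runs N9, N1, N4, with a formal negative charge on N9 and a formal positive charge on N1; N1 is doubly bonded to N4 and singly bonded to N9. The alkene has its double bond between C7 and C8. The product `CO[C@@H:7]1[CH2:8][N:9](C(C)=O)[N:1](C)[N:4]1C` is a neutral ring of five atoms, three nitrogens in a row and two carbons. Two bonds are new on the product side: N4-C7, between the end nitrogen with the methyl group and the carbon with the methoxy group, and N9-C8, between the nitrogen with the acetyl group and the methylene carbon. N4-N1 drops to a single bond, and C7-C8 drops to a single bond. N1, N4 and N9 each carry three single bonds in the product, and the formal charges are gone. C7 becomes a stereocentre, drawn as one configuration.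

The energies are electronic, in the gas phase; only the level of the energy changes: the geometries are those of B3LYP-D3(BJ)/def2-SVP; a reaction energy is the difference between the separate, relaxed molecules of the two sides. This step's reaction energy reads -45.5 kcal/mol at B3LYP-D3(BJ)/def2-SVP and -35.9 kcal/mol at B3LYP-D3(BJ)/def2-TZVP; the shift is +9.6 kcal/mol. Over 232 counted steps of this class, the shift has a median of +10.0 kcal/mol, eight of ten from +8.5 kcal/mol to +11.5 kcal/mol; this step, one of those counted, lies inside that span. With a further step of this class in hand, its reaction energy at B3LYP-D3(BJ)/def2-SVP plus 10.0 kcal/mol stands for the one at B3LYP-D3(BJ)/def2-TZVP, give or take 1.5 kcal/mol (how far the span above reaches from its median); the margin tells how well the one level can stand in for the other in this class, not how accurate either is. For this step the rule yields -45.5 kcal/mol plus 10.0 kcal/mol, that is -35.5 kcal/mol; at B3LYP-D3(BJ)/def2-TZVP the calculation gives -35.9 kcal/mol, a gap of 0.4 kcal/mol, inside the margin.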